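Look at the reactant `C[O:8][C:6](C)(O)[C:9](C)=[O:3]` and see what sits on the two carbons that matter. C6 carries a methyl group, a hydroxyl group and the methoxy oxygen O8. Its neighbour C9 carries a methyl group and the carbonyl oxygen O3. Now look at the product `C[O:8][C:9]1(C)[O:3][C:6]1(C)O`. There O8 sits on C9, and O3 bridges the two carbons, so a three-membered ring of C6, C9 and O3 has closed. With labels the whole change is `C[O:8][C:6](C)(O)[C:9](C)=[O:3]>>C[O:8][C:9]1(C)[O:3][C:6]1(C)O`.

Which bonds must change? C6-O8 breaks. C9-O8 forms. C6-O3 forms. C9-O3 drops to a single bond. The four reacting atoms C6, O8, C9 and O3 make up a ring of four atoms in the transition state.

What would you guess from the drawings alone? A forecaster who saw only the structures tried this. The forecaster reasoned that the hydroxyl lone pair on C6 could support positive character there, so it expected C6-O8 to lengthen ahead of the closure of C6-O3. It thought that O3 could swing in only once C6 had turned electrophilic. The forecaster pictured one transition state but a path in two stages, with the events at C6 expected in one stage and the move onto C9 expected in the other. The forecaster argued that a small ring made at the cost of a carbonyl double bond should be costly, so it expected a transition state resembling the product. With no catalyst and no outside partner to help, it guessed a very high barrier.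

Now walk the path from the reactant end. Two conventions are needed on the way: barriers are counted from the minimum at the reactant end of the path; unless something else is named they are given in electronic energy, in the gas phase, at B3LYP-D3(BJ)/def2-SVP, and charges are IAO charges and bond orders are Wiberg bond orders in the IAO basis.

Where do the three oxygen contacts stand at the start of the stretch? The calculation gives that at 1% of the stretch of the path in which the bonds change the electronic energy at B3LYP-D3(BJ)/def2-SVP in the gas phase is 10.0 kcal/mol above the minimum at the reactant end of the path, with C9-O8 at 2.12 Å (bond order 0.11), C6-O3 at 2.38 Å (0.06), C6-O8 at 1.49 Å (0.84).

Keep your eye on the same three distances and go to the other end of the stretch. The calculation finds that at 99% of that stretch the energy is 25.8 kcal/mol, with C9-O8 at 1.38 Å (bond order 0.97), C6-O3 at 1.54 Å (0.79), C6-O8 at 2.52 Å (0.04).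

In what sequence do the bonds at C6 change in between? Each bond has a marker on the path: C6-O8 reaches half of its change at 26% of the stretch of the path in which the bonds change, and C6-O3 reaches half of its change at 77% of that stretch. For the bond that carries the methoxy group to its new carbon, C9-O8 reaches half of its change at 40% of that stretch. On the sequence at C6: the blind forecast that C6-O8 would change before C6-O3 along the path holds: along the path C6-O8 changes before C6-O3.

Does the path split into parts? On that question, the forecast that the path would run in two stages does not hold: the path has a single stage.

Where does the top of the path lie? According to the calculation, the transition state comes at 51% of the stretch of the path in which the bonds change. On its position, the blind forecast that the transition state would be late does not hold: judged by how far the bond changes have come, the transition state is central.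

How high is the top? The calculation gives a barrier of 47.8 kcal/mol in electronic energy above the minimum at the reactant end of the path at B3LYP-D3(BJ)/def2-SVP in the gas phase. A second level on the same geometries gives a barrier of 49.1 kcal/mol in electronic energy above the minimum at the reactant end of the path at ωB97M-V/def2-TZVP//B3LYP-D3(BJ)/def2-SVP in the gas phase. As for the height, the blind forecast of 55.0 kcal/mol for the barrier in electronic energy above the minimum at the reactant end of the path at B3LYP-D3(BJ)/def2-SVP in the gas phase came out 7.2 kcal/mol too high.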